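`FC(F)(F)[C:5]1=[CH:6][C@H:4]2O[C@@H:8]1[CH:9]=[CH:2]2>>FC(F)(F)[C:5]#[CH:6].o1[cH:4][cH:2][cH:9][cH:8]1`

`F[C:5]1=[CH:6][C@H:4]2O[C@@H:8]1[CH:9]=[CH:2]2>>F[C:5]#[CH:6].o1[cH:4][cH:2][cH:9][cH:8]1`

The two reactions shown share their class: either one, taken from left to right as drawn, is a retro-Diels-Alder loss of an alkyne from a 7-oxanorbornadiene to a furan.

The trifluoromethyl member and the fluoro member differ in one group, the one on C5: a trifluoromethyl group in the first, a fluorine atom in the second. The left-hand side of each reaction holds one bicyclic molecule, a carbon ring of C4, C6, C5, C8, C9 and C2 with an oxygen atom bridging C4 and C8. The right-hand side holds two molecules: an alkyne made up of C5 and C6, and furan, made up of C4, C2, C9, C8 and the oxygen atom. Two bonds break, C4-C6 and C8-C5, and these are the links between the two molecules of the right-hand side. The right-hand side has no bond between atoms that are unbonded on the left-hand side. The other changes lie in the bond orders as drawn. C5-C6 is double on the left-hand side and triple on the right-hand side. In the Kekulé drawing of furan, C4-C2 rises to a double bond, C9-C8 rises to a double bond, and C2-C9 drops to a single bond. The varied group stands directly on an atom whose bonds change: on the left-hand side on C5, one end of the breaking bond C8-C5, and on the right-hand side on C5 at one end of the alkyne's triple bond. The furan ring carries hydrogen atoms alone, and both reactions give the same furan.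

Only the level changes; the reaction energies stay electronic and in the gas phase; a reaction energy is, for both members, the difference between the separate, relaxed molecules of the two sides, left-hand side subtracted from right-hand side; reactants and products keep the structures optimised at B3LYP-D3(BJ)/def2-SVP, at whichever level their energy is computed; a difference of 1.0 kcal/mol or less is too close to call; above that, the lower reaction energy is the more negative or less positive one.

For the reaction energy at B3LYP/def2-SVP the calculation returns 12.9 kcal/mol for the trifluoromethyl member and 18.4 kcal/mol for the fluoro member; the difference comes to 5.5 kcal/mol, and the lower value belongs to the trifluoromethyl member.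

At B3LYP-D3(BJ)/def2-SVP the trifluoromethyl member shows a reaction energy of 19.2 kcal/mol, the fluoro member one of 23.4 kcal/mol; the two differ by 4.2 kcal/mol, with the trifluoromethyl member the lower.

The difference, the fluoro member's reaction energy less the trifluoromethyl member's, is itself a reaction energy: that of a formal exchange, the fluoro member's reaction run forwards and the trifluoromethyl member's run backwards.

The step from B3LYP/def2-SVP to B3LYP-D3(BJ)/def2-SVP changes the reaction energy of the trifluoromethyl member by +6.3 kcal/mol and that of the fluoro member by +5.0 kcal/mol; that takes the difference from +5.5 kcal/mol to +4.2 kcal/mol: a change of 1.3 kcal/mol.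

For this class the count runs over 202 pairs, which draw on 157 reactions: one reaction energy shifts by 7.0 kcal/mol and a pair's difference by 0.3 kcal/mol (median sizes); in eight pairs out of ten the difference changes by 0.9 kcal/mol at most; a lower member can be named at B3LYP/def2-SVP in 103 pairs: at B3LYP-D3(BJ)/def2-SVP the same member is lower in 98, the other in none, and the call is too close in 5; that count includes this pair.

For one more pair from the class, take the difference as it stands at B3LYP/def2-SVP and use that value at B3LYP-D3(BJ)/def2-SVP: eight pairs out of ten stay within 0.9 kcal/mol; the ranking is kept in 98 of 103 ranked pairs; the 0.3 kcal/mol of a difference compares with 7.0 kcal/mol for a reaction energy on its own: at least double; the accuracy of either level is not what these counts test.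

This pair: a change of 1.3 kcal/mol in the difference, outside the 0.9 kcal/mol that covers eight pairs in ten; and the trifluoromethyl member keeps the lower reaction energy from B3LYP/def2-SVP to B3LYP-D3(BJ)/def2-SVP.

How often such an estimate holds was counted on some computed cases of the class; for further cases it may hold less often.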